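`Clc1ccc([CH:4]=[N+:5]=[N-:9])cc1.COC(=O)C[C:2]#[CH:7]>>COC(=O)C[C:2]1=[CH:7][C@@H:4](c2ccc(Cl)cc2)[N:5]=[N:9]1`

`[CH2:4]=[N+:5]=[N-:9].COC(=O)C[C:2]#[CH:7]>>COC(=O)C[C:2]1=[CH:7][CH2:4][N:5]=[N:9]1`

The two reactions drawn here belong to one class: read from left to right, each is a 1,3-dipolar cycloaddition of a diazo compound to an alkyne.

One thing differs between the two drawings: the group on C4. In the 4-chlorophenyl member, C4 carries a hydrogen and a benzene ring bonded directly to it, with a chlorine on the ring carbon opposite the point of attachment. In the hydrogen member, a second hydrogen takes the place of that ring, and the diazo compound is plain diazomethane. C4 is a reacting atom and gains a bond, so the changed group sits directly on a reacting atom.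

In both diazo compounds the chain of reacting atoms runs C4, N5, N9, with a formal plus charge on N5 and a formal minus charge on N9. The partner is the same alkyne in both reactions. Its end carbon C7 carries a hydrogen, while C2 carries a methylene group that leads on to a methyl ester.

Two bonds form, C4-C7 and N9-C2, and no bond is drawn as breaking outright. C4-N5 drops to a single bond, and C7-C2 drops to a double bond.

Each product is a neutral ring of five atoms: C4, N5, N9, C2 and C7. It has one double bond between the two nitrogens and another between C2 and C7. The methylene and ester remain on C2. C4 is the saturated ring carbon, drawn as a stereocentre in the 4-chlorophenyl member and with two hydrogens in the hydrogen member.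

Electronic energy and the gas phase apply to every barrier here; the energies at both levels rest on the geometries optimised at B3LYP-D3(BJ)/def2-SVP; at 1.0 kcal/mol or less a gap counts as too close to call; either member's barrier starts from the separated molecules.

The 4-chlorophenyl member comes to a barrier of 16.1 kcal/mol at M06-2X/def2-TZVP, the hydrogen member to one of 17.4 kcal/mol: the 4-chlorophenyl member has the lower barrier, by 1.3 kcal/mol.

At ωB97M-V/def2-TZVP one finds a barrier of 13.7 kcal/mol for the 4-chlorophenyl member and of 16.1 kcal/mol for the hydrogen member, a gap of 2.4 kcal/mol with the 4-chlorophenyl member as the lower.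

From M06-2X/def2-TZVP to ωB97M-V/def2-TZVP the 4-chlorophenyl member's barrier moves by -2.4 kcal/mol and the hydrogen member's by -1.3 kcal/mol; the hydrogen member's barrier less the 4-chlorophenyl member's makes a gap of +1.3 kcal/mol before the change and of +2.4 kcal/mol after, a move of 1.1 kcal/mol.

Across 565 counted pairs of 490 reactions in this class, a barrier's move has a median size of 1.7 kcal/mol, a gap's move one of 0.2 kcal/mol, and eight of ten gaps move by no more than 0.5 kcal/mol; of the 436 pairs with a called gap at M06-2X/def2-TZVP the order is the same at ωB97M-V/def2-TZVP for 415, the other way round for none and too close to call for 21; this pair is among those counted.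

If a further pair of this class is in question, the gap at ωB97M-V/def2-TZVP is usually found within 0.5 kcal/mol of the gap at M06-2X/def2-TZVP; a barrier by itself moves by 1.7 kcal/mol in the median, at least twice as far as a gap (0.2 kcal/mol); how true either level is lies outside these numbers.

Here the gap moves by 1.1 kcal/mol, which is beyond the allowance of 0.5 kcal/mol; the pair's order holds: the 4-chlorophenyl member has the lower barrier at M06-2X/def2-TZVP and at ωB97M-V/def2-TZVP.

How often such an estimate holds was counted on some computed cases of the class; for further cases it may hold less often.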